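Student: Which bonds have to break in this reaction, `C[C:5]1=[C:3](c2cccnc2)[O:6][C:10](=[O:1])[C:2]1=[O:4]>>C[C:5]([C:3](c1cccnc1)=[O:6])=[C:2]=[O:4].[C-:10]#[O+:1]`, and what can I say about its barrier?

Tutor: Two bonds break, O6-C10 and C10-C2, and no bond forms between atoms that were apart. The step drawn here, read from left to right, is a loss of carbon monoxide from a furan-2,3-dione to an alpha-oxoketene. The reactant is a five-membered ring of C5, C3, O6, C10 and C2. C10 and C2 are neighbours in it, and each carries a carbonyl oxygen outside the ring, O1 on C10 and O4 on C2. C5 and C3 share the carbon-carbon double bond of the ring; C5 carries a methyl group and C3 a pyridyl group. C10 and O1 end up as carbon monoxide. C10-O1 is drawn double in the ring and triple in the small product, with a formal negative charge on C10 and a formal positive charge on O1. O6-C3 rises to a double bond, and C3 is a ketone carbon. C5-C3 drops to a single bond. C2-C5 rises to a double bond, and C5, C2 and O4 form the ketene unit, with C5 bonded to the methyl group and to C3.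

Every barrier is taken from the reactant at its lowest located minimum; no structure was relaxed in a solvent model: each such model acts on the gas-phase geometries as they are; every barrier here is an electronic energy at B3LYP-D3(BJ)/def2-SVP. This step's barrier is 35.1 kcal/mol in the gas phase and 36.7 kcal/mol in a conductor-like polarizable continuum model of toluene, and the shift is +1.6 kcal/mol. With 368 steps of this class counted, this change of medium moves the barrier by +1.7 kcal/mol in the median; +0.9 kcal/mol to +2.0 kcal/mol covers eight of ten steps; this step belongs to those counted and lies within that span. Should a further step of the class come up, to get the barrier in the conductor-like model of toluene, add 1.7 kcal/mol to the one in the gas phase, plus or minus 0.8 kcal/mol, the farthest that the span runs from its median; the margin takes up the spread of the shift: how near a continuum model comes to a real solvent is another matter. Taking this step as the case, 35.1 kcal/mol plus 1.7 kcal/mol is 36.8 kcal/mol; in the conductor-like model of toluene the calculation finds 36.7 kcal/mol, a distance of 0.1 kcal/mol, inside the margin; the barrier in the gas phase, left as it is, lies 1.6 kcal/mol from the value computed in the conductor-like model of toluene.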